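`C/[CH:3]=[CH:5]/[CH2:9][CH2:1]/[CH:6]=[CH:8]/Cl`

The question is which bonds change in this step, what barrier it has, and where that barrier stands among the steps of its class. C3-C8 has to be made and C9-C1 has to be broken in `C/[CH:3]=[CH:5]/[CH2:9][CH2:1]/[CH:6]=[CH:8]/Cl>>C[C@@H:3]([CH:5]=[CH2:9])[C@@H:8](Cl)[CH:6]=[CH2:1]`. The step drawn here, read from left to right, is a Cope rearrangement. The reactant is an open chain of seven carbons with no ring and no charge. It has two double bonds, C3-C5 and C6-C8, both drawn trans, and no stereocentre. C9 and C1 are the two methylene carbons that link these double bonds, and C9-C1 is the single bond between them. C3 carries a methyl group and one hydrogen, and C5 carries one hydrogen. C8 carries the chlorine and one hydrogen, and C6 carries one hydrogen. The atoms C3, C5, C9, C1, C6 and C8 are joined in a row, with C9-C1 in the middle of that row and C3 and C8 at its two ends. C3-C5 drops to a single bond and C6-C8 drops to a single bond, while C5-C9 rises to a double bond and C1-C6 rises to a double bond. No hydrogen moves. At the saddle point the reacting atoms form a ring of six atoms, a chair. New in the product `[CH2:9]=[CH:5][C@H:3](C)[C@@H:8](Cl)[CH:6]=[CH2:1]` is the bond C3-C8, which joins two stereocentres, both drawn with a defined configuration. C3 now bears the methyl group, a hydrogen and a vinyl group made of C5 and C9. C8 now bears the chlorine, a hydrogen and a vinyl group made of C6 and C1. Both barriers are electronic energies in the gas phase, counted from the reactant at its lowest located minimum, on geometries from B3LYP-D3(BJ)/def2-SVP. The barrier of this step: 38.3 kcal/mol at B3LYP/def2-SVP; 33.4 kcal/mol at B3LYP-D3(BJ)/def2-SVP; the move, -4.9 kcal/mol. Among the 506 steps of its class computed alike the median move is -2.6 kcal/mol; between -5.0 kcal/mol and -1.6 kcal/mol lie eight of ten: this step lies inside that span. In eight of ten or more of these steps the class's median, added to the barrier at B3LYP/def2-SVP, gave the barrier at B3LYP-D3(BJ)/def2-SVP to within 2.4 kcal/mol: on a next step of the class computed alike allow for that much. For this step the sum is 35.7 kcal/mol and the barrier at B3LYP-D3(BJ)/def2-SVP 33.4 kcal/mol: 2.3 kcal/mol apart, within the allowance.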